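The forecaster could see the drawn structures, the list of bonds that change, the method and the medium; it could see no energy, no length and no bond order from the calculation. The reactant is `[CH2:7]=[CH:10][CH2:9][O:3][c:8]1[cH:1][cH:6][cH:11]cc1N(C)C`, an allyl ether of a benzene ring that carries a dimethylamino group on the ring carbon next to C8. The product is `C=CC[C@H]1C=CC=C(N(C)C)C1=O`, a ring ketone with two ring double bonds. With labels the step reads `CN(C)c1c[cH:11][cH:6][cH:1][c:8]1[O:3][CH2:9][CH:10]=[CH2:7]>>CN(C)C1=C[CH:11]=[CH:6][C@H:1]([CH2:7][CH:10]=[CH2:9])[C:8]1=[O:3]`. The drawn structures fix the bookkeeping. C1-C7 forms and O3-C9 breaks. C8-O3 rises to a double bond, and so does C9-C10, while C10-C7 drops to a single bond. The atoms C1, C8, O3, C9, C10 and C7 make up a ring of six at the transition state, in the boat shape, and C6 and C11 stand outside that ring. C1 carries a hydrogen in the reactant and keeps it in the product, where it is bonded to four atoms.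

The forecaster reasoned that the dimethylamino group would feed electron density into the ring and toward C8. It reasoned that C1 would then bond more readily to C7, and that the carbonyl group at C8 would be easier to build. The forecaster thought the boat shape should cost energy through eclipsing and poorer overlap across the new bond, and it expected the amino group to pay back a part of that cost. The barrier was therefore expected to stay within the ordinary range for a rearrangement of this type. For the geometry, the forecaster argued that C1 would be reluctant to give up its place in the benzene ring, so that the carbon-carbon bond should close later than the carbon-oxygen bond opens. It expected the gap at C1-C7 to be the longer of the two. The forecaster judged that both partial bonds would stand roughly midway between their values in reactant and product, so it guessed a central transition state.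

The calculation starts from the two bonds as they are at the ends of the path. The ether bond begins as O3-C9 measuring 1.42 Å at the reactant end of the path, and the new bond ends as C1-C7 measuring 1.56 Å at the product end of the path. At the saddle point the optimised structure has C1-C7 measuring 2.41 Å at the transition state. For this distance, the forecast of 2.25 Å for C1-C7 was 0.16 Å too short. The opening ether bond appears as O3-C9 measuring 2.25 Å. The forecast of 2.15 Å for O3-C9 was 0.10 Å too short, which counts as a hit.

How far has each bond come at that point? A convention is needed for the answer: by bond order is meant the Wiberg bond order in the IAO basis, by charge the IAO charge, at B3LYP-D3(BJ)/def2-SVP. The saddle point shows a bond order of 0.25 for C1-C7 at the transition state and a bond order of 0.24 for O3-C9. Around the ring of six, the other bonds stand between single and double, with a bond order of 1.46 for C8-O3, a bond order of 1.51 for C9-C10 and a bond order of 1.47 for C10-C7. The bond that joins C1 to the carbonyl carbon has a bond order of 1.19 for C1-C8. Outside the ring of six, the benzene ring responds as well, with a bond order of 1.34 for C1-C6 and a bond order of 1.49 for C6-C11. Set against the values at the two ends, C1-C7 has covered 27% of the way to its product bond order, whereas O3-C9 has covered 75% of the way to its product bond order. Against the guess that both bonds would stand roughly midway, C1-C7 falls short of midway in bond order and O3-C9 has gone past it. In the sequence of events, along the path C1-C7 lags behind O3-C9, and the path runs in one stage. The average is what places the saddle point on the path: the two forming and breaking bonds have made 51% of their change in bond order on average at the transition state. On the position of the transition state, the blind forecast that the transition state would be central holds: the transition state is central.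

The oxygen atom also changes along the way. It carries -0.33 e on O3 at the reactant end of the path and -0.46 e on O3 at the transition state.

There remains the height of the saddle point. For the energies, what follows is electronic energy at ωB97M-V/def2-TZVP on geometries from B3LYP-D3(BJ)/def2-SVP in the gas phase wherever nothing else is named, with each barrier counted from the minimum at the reactant end of the path. The product end of the path lies at a reaction energy of 7.2 kcal/mol in electronic energy between the minima at the two ends of the path at ωB97M-V/def2-TZVP//B3LYP-D3(BJ)/def2-SVP in the gas phase. The climb to the boat-shaped saddle point comes out as a barrier in electronic energy above the minimum at the reactant end of the path at ωB97M-V/def2-TZVP//B3LYP-D3(BJ)/def2-SVP in the gas phase that comes to 42.5 kcal/mol. Here the blind forecast of 34.0 kcal/mol for the barrier in electronic energy above the minimum at the reactant end of the path at ωB97M-V/def2-TZVP//B3LYP-D3(BJ)/def2-SVP in the gas phase was 8.5 kcal/mol too low.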